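`C[C@@H:2]([CH:7]=O)/[C:6](N)=[CH:4]/N`

Four atoms make up the reacting ring at the saddle point of this step, C2, C4, C6 and C7, and the step is drawn as `C[C@@H:2]([CH:7]=O)/[C:6](N)=[CH:4]/N>>C[C@@H:2]1[C@@H:4](N)[C@:6]1(N)[CH:7]=O`. Sorted by what happens to the bonds, this step stands with steps that start from one molecule, from a public data set, recomputed at one level, in which likewise two carbon-carbon bonds form, a carbon-carbon bond breaks and a carbon-carbon double bond becomes a single bond. In the steps of one class the same bonds change and the same ones share an atom; the members have at most 10 non-hydrogen atoms.

The reactant is an open-chain aldehyde with four carbons in a row, and those four carbons are the reacting atoms. C7 is the aldehyde carbon, with its hydrogen and its double bond to oxygen. It is attached to C2, a stereocentre that also carries a methyl group and a hydrogen. On its other side C2 is joined to C6, which bears an amino group and is double-bonded to C4. C4 has another amino group and a hydrogen, so the carbon-carbon double bond carries nitrogen at both of its ends. In the step, C2-C7 breaks and C6-C7 forms, which places the aldehyde group on C6. C2-C4 forms in the same step, and C6-C4 drops to a single bond. The product is a cyclopropane whose three-membered ring consists of C2, C4 and C6. C6 now bears both the aldehyde group and its amino group, and C4 has become a stereocentre.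

In this class one molecule passes through the saddle point; level, geometries and harmonic frequencies: B3LYP-D3(BJ)/def2-SVP, gas phase; both barriers count from the minimum at the reactant end of the path. A barrier with zero-point energy is the electronic barrier plus the change in the energy that vibrations retain at absolute zero. This step's barrier: 61.9 kcal/mol in electronic energy, 59.9 kcal/mol with zero-point energy; the correction is -2.0 kcal/mol. 257 steps of the class are counted: their median correction is -2.0 kcal/mol, and four of five run from -3.1 kcal/mol to -1.3 kcal/mol; this step's correction lies inside that range. For a further step of the class: its electronic barrier less 2.0 kcal/mol, margin 1.1 kcal/mol: enough in at least four of five counted steps. For this step the median correction gives 59.9 kcal/mol, the computed barrier 59.9 kcal/mol: a gap of 0.0 kcal/mol, inside the margin.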